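`CC(=O)[C:6]#[N+:8][O-:9].CO[C@H](C)[CH:3]=[O:2]`

Ring to keep in mind: at the saddle point the reacting atoms form a ring of five, C6, N8, O9, C3 and O2, and the step as drawn is `CC(=O)[C:6]#[N+:8][O-:9].CO[C@H](C)[CH:3]=[O:2]>>CO[C@H](C)[C@H:3]1[O:9][N:8]=[C:6](C(C)=O)[O:2]1`. The step drawn here, read from left to right, is a 1,3-dipolar cycloaddition of a nitrile oxide to a carbonyl group.

Take the nitrile oxide, `CC(=O)[C:6]#[N+:8][O-:9]`. C6 is its nitrile carbon: a triple bond joins it to N8, and it carries an acetyl group as its one substituent. N8 bears the formal plus charge and a single bond to O9, and O9 bears the formal minus charge. The carbon-oxygen double bond of the acetyl group is drawn the same on both sides of the arrow.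

The carbonyl partner is the aldehyde `CO[C@H](C)[CH:3]=[O:2]`. C3 is the aldehyde carbon, bearing one hydrogen and double-bonded to O2. Next to C3 stands a stereocentre carrying a methoxy group, a methyl group and a hydrogen; it is drawn with the same configuration on both sides, and none of its bonds is among those that change.

Now the bookkeeping. Two bonds form. C6-O2 joins the nitrile carbon to the aldehyde oxygen. O9-C3 joins the oxide oxygen to the aldehyde carbon. O2-C3 drops to a single bond. C6-N8 drops to a double bond. N8-O9 is drawn as a single bond on both sides, and the formal charges on N8 and O9 are absent from the drawn product.

The product is `CO[C@H](C)[C@H:3]1[O:9][N:8]=[C:6](C(C)=O)[O:2]1`, and what's new in it is the ring running C3, O9, N8, C6, O2 and back to C3. C3 now bears both ring oxygens, its hydrogen and the side chain, and is drawn as a new stereocentre; C6 bears O2, the double bond to N8 and the acetyl group.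

B3LYP-D3(BJ)/def2-SVP for energies, geometries and harmonic frequencies alike, ideal gases at 298.15 K and 1 atm each; in this class two molecules meet at the saddle point, and barriers count from the separated molecules. The Gibbs free energy of activation is the electronic barrier plus the changes in zero-point energy and thermal enthalpy, plus the entropy term, which is minus the temperature times the change in entropy. In electronic energy 8.6 kcal/mol, in free energy 23.3 kcal/mol: this reaction's correction comes to +14.7 kcal/mol. The entropy term alone comes to +14.1 kcal/mol: at the saddle point two molecules move as one unit, and free motion has turned into vibration. In the 47 reactions counted for this class the median correction is +13.7 kcal/mol, four in five from +12.7 kcal/mol to +14.8 kcal/mol; here it lies inside that range. What to try on a further reaction of the class: add 13.7 kcal/mol, allow a margin of 1.1 kcal/mol; at least four cases in five stayed inside that. Here: 22.3 kcal/mol by the sum, 23.3 kcal/mol by the calculation: 1.0 kcal/mol apart, inside the margin.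

How often such an estimate holds was counted on some computed cases of the class; for further cases it may hold less often.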